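The phenoxy member: `CO[C:8]([O:2][CH2:9][C:6](Oc1ccccc1)=[CH2:3])=[S:7]>>CO[C:8](=[O:2])[S:7][CH2:3][C:6](Oc1ccccc1)=[CH2:9]`. The 3-fluorophenyl member: `CO[C:8]([O:2][CH2:9][C:6](c1cccc(F)c1)=[CH2:3])=[S:7]>>CO[C:8](=[O:2])[S:7][CH2:3][C:6](c1cccc(F)c1)=[CH2:9]`.

One class holds both reactions shown: taken from left to right as drawn, either one is a [3,3] rearrangement of an O-allylic thiono compound to the S-allylic thiolo compound, drawn as one step.

Both reactions share one frame: a methoxy group on C8 and the open chain S7, C8, O2, C9, C6, C3. On the left-hand side of each, C8 is double-bonded to S7 and single-bonded to O2, O2 is bonded to the methylene carbon C9, C9 is bonded to C6, and C6 is double-bonded to the terminal methylene carbon C3. On the right-hand side, C8 is double-bonded to O2 and single-bonded to S7, S7 is bonded to the methylene carbon C3, C3 is bonded to C6, and C6 is double-bonded to the terminal methylene carbon C9. Between the two sides, S7-C3 is a new bond and O2-C9 is lost. C8-O2 rises to a double bond and S7-C8 drops to a single bond. C9-C6 rises to a double bond and C6-C3 drops to a single bond.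

The one group that is changed is the substituent on C6. The phenoxy member has a phenoxy group there, bonded to C6 through its oxygen. The 3-fluorophenyl member has a 3-fluorophenyl group there, bonded to C6 through a ring carbon. On both sides of each reaction the group stands on C6, directly on an atom whose bonds change: C6 is the atom shared by C9-C6 and C6-C3.

What is compared throughout is the reaction energy at B3LYP-D3(BJ)/def2-SVP in the gas phase; either member's reaction energy is a difference between the reactant and the product, each at its lowest located minimum: right-hand side less left-hand side; the structures of reactants and products were optimised once, at B3LYP-D3(BJ)/def2-SVP, and their harmonic frequencies come from that level too; which member has the lower, that is the more negative, reaction energy is said only for differences above 1.0 kcal/mol; the conditions behind a free energy are an ideal gas at 1 atm for each molecule, and 298.15 K.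

The reaction energies in electronic energy are -15.0 kcal/mol (the phenoxy member) and -15.1 kcal/mol (the 3-fluorophenyl member), 0.1 kcal/mol from each other: no lower member is named.

In free energy, -17.5 kcal/mol is computed as the reaction energy of the phenoxy member, -15.7 kcal/mol as that of the 3-fluorophenyl member, so that the phenoxy member lies 1.8 kcal/mol lower.

The difference, the 3-fluorophenyl member's reaction energy less the phenoxy member's, is what a formal exchange would cost or give: the 3-fluorophenyl member's reaction forwards together with the phenoxy member's backwards.

As the kind of energy changes, the phenoxy member's reaction energy shifts by -2.5 kcal/mol, the 3-fluorophenyl member's by -0.6 kcal/mol; that takes the difference from -0.1 kcal/mol to +1.8 kcal/mol: a change of 1.9 kcal/mol.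

In this class, where 143 pairs of 121 reactions are counted, a pair's difference changes by a median of 0.5 kcal/mol, against 0.8 kcal/mol for a reaction energy alone, both as sizes; in eight pairs out of ten the change is 1.2 kcal/mol or less; 64 pairs can be ranked in electronic energy, and in free energy the ranking is unchanged in 47, reversed in 1 and lost, as too close, in 16; the pairs counted for the class include this pair.

If a further pair from the class is to be judged, take the difference as it stands in electronic energy and use that value in free energy: eight pairs out of ten stay within 1.2 kcal/mol; the ranking is kept in 47 of 64 ranked pairs; single reaction energies are shifted more, but less than twice as much: 0.8 kcal/mol against 0.5 kcal/mol in the median; agreement between the two settings is counted; the accuracy of the harmonic treatment is a separate matter.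

The rule, applied to this pair, misses by 1.9 kcal/mol, outside the 1.2 kcal/mol allowed; and a ranking is possible in free energy (the phenoxy member lower) but not in electronic energy.

How often such an estimate holds was counted on some computed cases of the class; for further cases it may hold less often.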